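Notes on `C[S@@:3](=[O:9])[C:8](C)(C)[CH2:1]CC1CC1>>C[S:3][OH:9].C[C:8](C)=[CH:1]CC1CC1`.

At first sight the forecaster thought of one cyclic step: O9 should take H1 from C1 while C8-S3 would open.

As drawn, from left to right, this step is a sulfoxide syn elimination.

Reading the left side as drawn: S3 carries a methyl group and O9, and it is bonded to C8. C8 bears two methyl groups and C1, and C1 bears a cyclopropylmethyl chain. On the right, the former H1 sits on O9 in the sulfur fragment, and the carbon skeleton has become an alkene with a double bond between C1 and C8. So H1-O9 forms, H1-C1 breaks and C8-S3 breaks, and C1-C8 rises to a double bond. The sulfur-oxygen link is drawn double on the left and single on the right. The three-membered ring on the chain is drawn the same on both sides.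

The forecaster argued that the barrier of this one-molecule step would come mainly from the cyclic arrangement and the partial reorganisation of the bonds. It reasoned that the two methyl groups on C8 would already weaken C8-S3, and that the trisubstituted double bond in the making would help the transition state. C1 should behave as an ordinary alkyl carbon, with the three-membered ring too remote to have any say. The forecaster concluded that both features should bring the barrier down somewhat from that of a simple primary system. The forecaster inferred a value for the barrier from these points.

For the geometry the forecaster pictured H1 roughly midway between C1 and O9. That should stretch H1-C1 clearly. C8-S3 should lengthen substantially and still stop short of full rupture. The forecaster concluded that the transition state would be central, since it assumed roughly balanced progress in both coordinates.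

Now the energies. What follows is free energy (low modes after Grimme, 1 M) at ωB97M-V/def2-TZVP on geometries from B3LYP-D3(BJ)/def2-SVP in the gas phase, with each barrier counted from the minimum at the reactant end of the path, wherever nothing else is named. How high is the climb? The calculation gives a barrier that comes to 28.5 kcal/mol in free energy (low modes after Grimme, 1 M) above the minimum at the reactant end of the path at ωB97M-V/def2-TZVP//B3LYP-D3(BJ)/def2-SVP in the gas phase. The blind forecast of 28.0 kcal/mol for the barrier in free energy (low modes after Grimme, 1 M) above the minimum at the reactant end of the path at ωB97M-V/def2-TZVP//B3LYP-D3(BJ)/def2-SVP in the gas phase was 0.5 kcal/mol too low, which counts as a hit. For the whole step there is a reaction energy of 4.1 kcal/mol in free energy (low modes after Grimme, 1 M) between the minima at the two ends of the path at ωB97M-V/def2-TZVP//B3LYP-D3(BJ)/def2-SVP in the gas phase.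

Next, the saddle point itself. It has a single imaginary frequency of 899i cm-1. What moves in that mode? Of the stretching of the three forming and breaking bonds in the imaginary mode, H1-O9 makes up 54%. Of the stretching of the three forming and breaking bonds in the imaginary mode, H1-C1 makes up 45%. Of the stretching of the three forming and breaking bonds in the imaginary mode, C8-S3 makes up 1%.

On to the distances, starting with the bond that gives up the hydrogen. The optimised structures have H1-C1 at 1.10 Å at the reactant end of the path and H1-C1 at 1.30 Å at the transition state. The forecast of 1.35 Å for H1-C1 was 0.05 Å too long, which counts as a hit. The carbon-sulfur bond comes next, with C8-S3 at 1.91 Å at the reactant end of the path and C8-S3 at 2.52 Å at the transition state. The forecast of 2.35 Å for C8-S3 was 0.17 Å too short. The new bond to oxygen has H1-O9 at 1.32 Å and H1-O9 at 0.98 Å at the product end of the path.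

Then the electrons. By bond order is meant the Wiberg bond order in the IAO basis, by charge the IAO charge, at B3LYP-D3(BJ)/def2-SVP. What happens at the sulfur end? There the calculation has a charge of 0.99 e on S3 at the reactant end of the path and a charge of 0.57 e on S3 at the transition state. Its oxygen partner has a charge of -0.88 e on O9 at the reactant end of the path and a charge of -0.71 e on O9 at the transition state.

The saddle point carries an H1-C1 bond order of 0.50, an H1-O9 bond order of 0.38 and a C8-S3 bond order of 0.34. The bond order of H1-C1 at the transition state, 0.50, is larger than that of C8-S3, 0.34. Between the two carbons of the alkene stands a C1-C8 bond order of 1.32 at the transition state.

Last question: how far has each bond come, and what does the transition state look like? Along the path the bonds change in one stage. Along the path H1-C1 and H1-O9 change together. H1-C1 and H1-O9 are about equally far along at the transition state. H1-C1 has covered 48% of the way to its product bond order at the transition state. H1-O9 has covered 46% of the way to its product bond order. C8-S3 has covered 58% of the way to its product bond order. The three forming and breaking bonds have made 51% of their change in bond order on average. The blind forecast that the transition state would be central holds: this is a central transition state.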